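In `Cl/[CH:7]=[CH:2]/[CH:4]=[CH2:1]` a chlorine atom sits on C7, at one terminus of a chain of four carbons, and C1 at the opposite terminus bears hydrogens alone. In `CC(=O)/[CH:6]=[CH:9]/C(F)(F)F` the acetyl group sits on C6 and the trifluoromethyl group on C9, the two carbons of the alkene. The reaction as drawn is `Cl/[CH:7]=[CH:2]/[CH:4]=[CH2:1].CC(=O)/[CH:6]=[CH:9]/C(F)(F)F>>CC(=O)[C@@H:6]1[C@@H:7](Cl)[CH:2]=[CH:4][CH2:1][C@H:9]1C(F)(F)F`. C1-C9 forms, C7-C6 forms, and a ring of six atoms closes. Within that ring C4-C2 rises to a double bond, while C1-C4, C2-C7 and C9-C6 each drop to a single bond.

Three further members keep this frame and change the group on C7: `[CH2:1]=[CH:4]/[CH:2]=[CH:7]/Br` carries bromine in the bromo member, `[CH2:1]=[CH:4]/[CH:2]=[CH:7]/F` carries fluorine in the fluoro member, and `[CH2:1]=[CH:4]/[CH:2]=[CH:7]/[N+](=O)[O-]` carries a nitro group in the nitro member. The alkene partner is the same throughout. The varied group stands directly on a reacting atom, and that atom joins C6, the carbon that bears the acetyl group. The chloro, bromo and fluoro members form one group as drawn, with a single halogen atom bound to C7. In the nitro member the atom bound to C7 is a nitrogen, and that nitrogen carries a formal positive charge beside a formally negative oxygen. In all four members the reacting atoms form a ring of six atoms at the transition state.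

The forecaster reasoned that the barrier would depend mainly on how well the diene could donate electron density into the forming bonds. The forecaster thought that the nitro group would drain the diene and pair poorly with an alkene already short of electrons. Among the halogens, fluorine was expected to help least, with its tightly held lone pairs and its strong inductive pull. Chlorine and bromine were mistakenly taken to donate more readily, though fluorine is the best π donor of the three, and so were expected to ease the polarity developing in the transition state. The forecaster judged that bromine would pay for its size as it came close to the acetyl group on C6. Chlorine should largely avoid that cost. The barriers would then rise from chloro through bromo and fluoro to nitro.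

For the numbers that answer this, energies are given in electronic energy at ωB97M-V/def2-TZVP//B3LYP-D3(BJ)/def2-SVP in the gas phase, unless something else is named, and a barrier is counted from the separated molecules. The blind forecast that the barriers would rise in the order the chloro member, the bromo member, the fluoro member and the nitro member stays open: the calculation does not settle it: in rising order of the barrier in electronic energy above the separated molecules at ωB97M-V/def2-TZVP//B3LYP-D3(BJ)/def2-SVP in the gas phase: the fluoro member, 12.7 kcal/mol, and the chloro member, 13.2 kcal/mol, and the bromo member, 13.3 kcal/mol, and the nitro member, 13.7 kcal/mol, about the same. The series covers a range of 1.0 kcal/mol between the lowest and the highest value of the barrier in electronic energy above the separated molecules at ωB97M-V/def2-TZVP//B3LYP-D3(BJ)/def2-SVP in the gas phase in the series. The same four transition states also span a range of 0.7 kcal/mol between the lowest and the highest value of the barrier in electronic energy above the separated molecules at B3LYP-D3(BJ)/def2-SVP in the gas phase in the series.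

Which other quantity shifts from member to member? Looking at the two sides of the reaction, in rising order of the reaction energy in electronic energy between the separate, relaxed molecules of the two sides at ωB97M-V/def2-TZVP//B3LYP-D3(BJ)/def2-SVP in the gas phase: the bromo member, -51.5 kcal/mol, and the fluoro member, -51.0 kcal/mol, and the chloro member, -50.7 kcal/mol, and the nitro member, -50.7 kcal/mol, about the same. The geometry of the transition state comes next. In rising order of the length of C1-C9 at the transition state: the bromo member, 2.07 Å, and the chloro member, 2.07 Å, about the same; the fluoro member, 2.11 Å, and the nitro member, 2.11 Å, about the same. For the second new bond, in rising order of the length of C7-C6 at the transition state: the nitro member, 2.45 Å; the fluoro member, 2.49 Å, and the chloro member, 2.51 Å, and the bromo member, 2.52 Å, about the same.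

How far have the new bonds come at that point? For this question, by bond order is meant the Wiberg bond order in the IAO basis, at B3LYP-D3(BJ)/def2-SVP. The transition state is early in all four members. On average the two forming bonds stand at 32% of their change in bond order at the transition state of the fluoro member, and on average the two forming bonds stand at 34% of their change in bond order at the transition state of the nitro member. How evenly do the two bonds change? The calculation assigns a synchronicity of 0.71 at the transition state of the chloro member and a synchronicity of 0.71 at the transition state of the bromo member. The remaining two members stand at a synchronicity of 0.72 at the transition state of the fluoro member and a synchronicity of 0.76 at the transition state of the nitro member. With the nitro group on C7, at the transition state of the nitro member, C1-C9 is further along than C7-C6.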